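What is the barrier of the step `C[S@:2](=[O:7])[CH2:6]/[CH:1]=[CH:5]/c1ccco1>>C[S:2][O:7][C@H:5](c1ccco1)[CH:1]=[CH2:6]`, and where along the path does its transition state stand?

The forecaster could see the structures and the bonds that change, and it could see no number of the calculation. The step drawn here, read from left to right, is a [2,3]-sigmatropic rearrangement of an allylic sulfoxide or selenoxide (the Mislow-Evans type).

The structures come first. In the reactant `C[S@:2](=[O:7])[CH2:6]/[CH:1]=[CH:5]/c1ccco1`, sulfur carries a methyl group, the oxygen O7 and the methylene carbon C6. C6 is joined to C1, and C1 is double-bonded to C5, which carries the furan ring. In the product `[CH2:6]=[CH:1][C@H:5]([O:7][S:2]C)c1ccco1`, O7 is bonded to both C5 and S2, and C1 and C6 make up a terminal double bond. The methyl group on sulfur and the furan ring on C5 appear unchanged on both sides. Read as a chain, the atoms run O7, S2, C6, C1, C5, so a bond from O7 to C5 closes a ring of five atoms. C5-O7 forms and C6-S2 breaks. C1-C6 rises to a double bond, C5-C1 drops to a single bond, and S2-O7 drops to a single bond. The reactant has its stereocentre at sulfur, and the product has its stereocentre at C5.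

The forecaster pictured one cyclic shift through a five-atom ring of S2, O7, C5, C1 and C6. It reasoned that electrons would move around this ring and that no charged or radical intermediate would be needed. The forecaster argued that the furan ring would let C5 tolerate a partial positive charge during the approach of O7, and that this should bring the barrier down. The forecaster reasoned that the conjugation of the alkene with the furan ring would be lost in the vinyl group of the product. The forecaster concluded that the step should be near thermoneutral. It expected both partial bonds to be long and fairly evenly developed. The forecaster assumed that bonds to sulfur would start out longer and expected C6-S2 to stay the longer partial bond. The forecaster concluded that a near-thermoneutral step with evenly developed bonds should have its transition state midway along the path.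

Now the calculation. The transition state comes with a single imaginary frequency of 180i cm-1. The motion along that mode is shared between the two bonds: C5-O7 makes up 60% of the stretching of the two forming and breaking bonds in the imaginary mode, and C6-S2 makes up 40% of the stretching of the two forming and breaking bonds in the imaginary mode.

The carbon-oxygen bond of the product has a C5-O7 distance of 1.45 Å at the product end of the path, and the optimised transition state has a C5-O7 distance of 2.04 Å at the transition state. The forecast of 2.10 Å for C5-O7 was 0.06 Å too long, which counts as a hit.

On the sulfur side, the reactant starts from a C6-S2 distance of 1.90 Å at the reactant end of the path, and the transition state stands at a C6-S2 distance of 2.66 Å at the transition state. The forecast of 2.40 Å for C6-S2 was 0.26 Å too short.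

Energies are next: barriers are counted from the minimum at the reactant end of the path; unless something else is named they are given in free energy (harmonic, 1 atm), in the gas phase, at ωB97M-V/def2-TZVP//B3LYP-D3(BJ)/def2-SVP. The step as a whole comes with a reaction energy in free energy (harmonic, 1 atm) between the minima at the two ends of the path at ωB97M-V/def2-TZVP//B3LYP-D3(BJ)/def2-SVP in the gas phase that comes to 5.6 kcal/mol. At this level, the step is further uphill than the near-thermoneutral one that the forecaster expected. For the climb itself, the calculation gives a barrier in free energy (harmonic, 1 atm) above the minimum at the reactant end of the path at ωB97M-V/def2-TZVP//B3LYP-D3(BJ)/def2-SVP in the gas phase that comes to 25.4 kcal/mol. The blind forecast of 24.0 kcal/mol for the barrier in free energy (harmonic, 1 atm) above the minimum at the reactant end of the path at ωB97M-V/def2-TZVP//B3LYP-D3(BJ)/def2-SVP in the gas phase was 1.4 kcal/mol too low, which counts as a hit.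

The remaining question is where the transition state stands along the path. For that, bond orders are Wiberg bond orders in the IAO basis and charges are IAO charges, at B3LYP-D3(BJ)/def2-SVP. The two bonds drawn as forming and breaking carry a bond order of 0.37 for C5-O7 at the transition state and a bond order of 0.24 for C6-S2. Elsewhere in the ring the structure shows a bond order of 1.62 for C1-C6, a bond order of 1.30 for C5-C1 and a bond order of 1.14 for S2-O7. The sulfur atom starts with 1.02 e on S2 at the reactant end of the path and arrives with 0.60 e on S2 at the transition state. The oxygen O7 starts with -0.87 e on O7 at the reactant end of the path and arrives with -0.68 e on O7 at the transition state. In terms of progress, C5-O7 stands at 39% of its change in bond order, and C6-S2 stands at 70% of its change in bond order. At the transition state, C6-S2 is further along than C5-O7. By this measure, the two bonds are less evenly developed than the forecaster expected. On average the two forming and breaking bonds stand at 55% of their change in bond order at the transition state, and the structure has a synchronicity of 0.71 at the transition state. The blind forecast that the transition state would be central holds: this is a central transition state.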